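Let us put the reactant on the board: `C=[C:3]([N:9](C)[NH2:1])[CH2:5]C`. C3 is a vinylic carbon that carries three things: a terminal methylene group through its double bond, the ethyl group through C5, and the nitrogen N9. N9 bears a methyl group and the terminal nitrogen N1, and N1 holds two hydrogens, one of which is H1.

On the right-hand side we draw two molecules, `C[CH3:5]` and `[H]/[N:1]=[N+:9](/C)[C-:3]=C`. Reading across, the bookkeeping is short. The ethyl group leaves C3, so C5-C3 breaks. It picks up a hydrogen on its way out, so C5-H1 forms, and that hydrogen comes from the terminal nitrogen, so N1-H1 breaks. What remains is drawn with a formal positive charge on N9 and a formal negative charge on C3, and with a double bond between the two nitrogens where the reactant has a single one.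

We have nothing computed for this case yet, and we want numbers for its saddle point. What do related reactions give us to lean on?

The members of the class share this much: C5-H1 forms, C5-C3 and N1-H1 break, and N9-N1 changes its bond order, from one reactant molecule, in the RGD1 data set, computed anew at B3LYP-D3(BJ)/def2-SVP. Nothing else is shared by rule. The numbers of the class are counted over 30 of the reactions of this class from the RGD1 data set that we have computed anew, each with a path of our own that joins its two ends.

We begin with geometry. How stretched is the carbon-carbon bond when such a group departs? Across that set the calculations give a median C5-C3 length of 2.46 Å at the transition states of the class. For the hydrogen in flight, the nitrogen side of the set runs between a 10th-percentile N1-H1 length of 1.21 Å and a 90th-percentile N1-H1 length of 1.40 Å, and on the carbon side we have a 10th-percentile C5-H1 length of 1.32 Å.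

Now we turn those statistics on our own molecule, bond by bond. For the new bond to hydrogen, the class card's estimate of 1.44 Å for C5-H1 at the transition state, made without this reaction, came out 0.09 Å too long. For the departing ethyl group, the class card's estimate of 2.46 Å for C5-C3 at the transition state, made without this reaction, came out 0.14 Å too long. For the nitrogen-hydrogen bond, the class card's estimate of 1.26 Å for N1-H1 at the transition state, made without this reaction, came out 0.10 Å too short. The optimised saddle point itself has 1.35 Å for C5-H1 and 2.32 Å for C5-C3 and 1.36 Å for N1-H1 at the transition state. As to where it lies along the path, the saddle point is central.

Only now do we ask about height, and we fix the convention before we write an energy on the board: barriers are counted from the minimum at the reactant end of the path; unless something else is named they are given in electronic energy, in the gas phase, at ωB97M-V/def2-TZVP//B3LYP-D3(BJ)/def2-SVP.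

Which number do we start from? The anchor is a median barrier of the class of 74.1 kcal/mol in electronic energy above the minimum at the reactant end of the path, and toward the bottom of the distribution the set has a 10th-percentile barrier of the class of 63.9 kcal/mol.

How does that carry over to our hydrazine? Here the class card's estimate of 74.0 kcal/mol for the barrier in electronic energy above the minimum at the reactant end of the path at ωB97M-V/def2-TZVP//B3LYP-D3(BJ)/def2-SVP in the gas phase, made without this reaction, came out 16.9 kcal/mol too low. How well does this way of estimating do over the set itself? The count yields a mean absolute error of 8.5 kcal/mol for the card's own estimate of the barrier in electronic energy (the median of the other members), each member left out in turn.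

What remains is the case's own calculation. How high is the climb, and where does the path end? For the step as drawn we obtain a barrier of 90.9 kcal/mol in electronic energy above the minimum at the reactant end of the path at ωB97M-V/def2-TZVP//B3LYP-D3(BJ)/def2-SVP in the gas phase. The two products then lie at a reaction energy of 58.3 kcal/mol in electronic energy between the minima at the two ends of the path at ωB97M-V/def2-TZVP//B3LYP-D3(BJ)/def2-SVP in the gas phase.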